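`C/[CH:7]=[S+:8]/[O-:1].CO[CH:4]=[CH2:5]`

Two bonds have to be made, C7-C4 and O1-C5, and none of the drawn bonds has to be broken outright. C7-S8 drops to a single bond, and C4-C5 drops to a single bond. Before trusting any account of this, look at what the drawings actually show. One partner is `C/[CH:7]=[S+:8]/[O-:1]`: C7 bears a methyl group and a hydrogen and is double-bonded to S8, and S8, with its formal positive charge, is joined to O1, with its formal negative charge. The other partner is `CO[CH:4]=[CH2:5]`: a methoxy group stands on C4, and C5 is the methylene end. The product is `CO[C@@H:4]1[C@@H:7](C)[S:8][O:1][CH2:5]1`, a ring of five atoms, running C4, C7, S8, O1, C5, with the methoxy group on C4, the methyl group on C7 and no formal charges left.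

A drawing gives the two ends and nothing in between. Three things have to be established before anyone may speak of the path. Where on it does the transition state lie? How high is the barrier? And do C7-C4 and O1-C5 change as a pair, or one after the other?

Any figure needs its terms fixed, or it means nothing. Barriers are counted from the complex of the two partners; unless something else is named they are given in electronic energy, in the gas phase, at B3LYP-D3(BJ)/def2-SVP. Talk of bonds needs the same care: by bond order is meant the Wiberg bond order in the IAO basis.

Begin at the reactant end of the stretch and look at the two gaps that have to close, the one between C7 and C4 and the one between O1 and C5. In the calculation, 2% into the stretch of the path in which the bonds change, the electronic energy at B3LYP-D3(BJ)/def2-SVP in the gas phase stands at 10.7 kcal/mol above the complex of the two partners; C7-C4 is 2.65 Å long (bond order 0.05), O1-C5 is 2.54 Å long (0.06).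

Follow the path onward and ask where the transition state stands. The transition state comes at 48% of the stretch of the path in which the bonds change, and judged by how far the bond changes have come, the transition state is early. In that structure the reacting atoms form a ring of five atoms, and the arrangement is exo.

How high is it? The climb comes out as a 23.5 kcal/mol barrier in electronic energy above the complex of the two partners at B3LYP-D3(BJ)/def2-SVP in the gas phase. A sceptic wants a second value for the same barrier, and the calculation supplies a 31.8 kcal/mol barrier in electronic energy above the complex of the two partners at ωB97M-V/def2-TZVP//B3LYP-D3(BJ)/def2-SVP in the gas phase.

How do the two new bonds stand against each other at that point? At the transition state, C7-C4 and O1-C5 are about equally far along. A path needs a second look, and the same two contacts are the things to inspect at the next place along it. 49% into the stretch of the path in which the bonds change, the electronic energy at B3LYP-D3(BJ)/def2-SVP in the gas phase stands at 23.6 kcal/mol above the complex of the two partners; C7-C4 is 2.18 Å long (bond order 0.41), O1-C5 is 2.07 Å long (0.40).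

Where does each bond pass the middle of its own change? C7-C4 reaches half of its change at 54% of the stretch of the path in which the bonds change, and O1-C5 reaches half of its change at 55% of that stretch.

One question remains: is there a pause on the way, and do the two bonds move as partners or does one go ahead of the other? Along the path the bonds change in one stage, and along the path C7-C4 and O1-C5 change together.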